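Let us start at the board with what the forecaster has in front of it: the two structures, the bonds that change, the level and the medium, and the questions being asked. What it lacks is any number from the calculation, so it has no energy, no distance, no bond order and no charge to lean on. We write the reaction out as it stands: `C[N-:4][N+:9]#[C:1]c1ccc(F)cc1.CO[C:6]#[C:3]C>>CO[c:6]1[c:1](-c2ccc(F)cc2)[n:9][n:4](C)[c:3]1C`. As drawn, from left to right, this step is a 1,3-dipolar cycloaddition of a nitrile imine to an alkyne. Partner A is `C[N-:4][N+:9]#[C:1]c1ccc(F)cc1`, which bears C1, N4 and N9, and partner B is `C[C:3]#[C:6]OC`, which bears C3 and C6.

Let us read the drawing slowly. N4 carries a methyl group and the formal negative charge, N9 carries the formal positive charge, and C1 carries the fluorinated aryl ring. On the other molecule the methoxy group stands on C6 and a methyl group stands on C3. C1-N9 and C6-C3 are each drawn as triple bonds on the left. C1-C6 forms, N4-C3 forms, and the product holds a ring of five atoms: C1, N9, N4, C3 and C6.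

Now the reasoning from the structures alone. The forecaster reasoned that the oxygen lone pair of the methoxy group would flow into the triple bond, and that this would make C3 the nucleophilic end and C6 the electrophilic end. It expected the aryl ring to make C1 the carbon that accepts electrons, and it expected the methyl group to keep N4 the electron-rich terminus. The forecaster concluded that joining C1 to C6 and N4 to C3 would set electrophile against electrophile and nucleophile against nucleophile. It reasoned that this mismatched sense of addition would carry a somewhat higher barrier than a matched one. The forecaster thought that closing a stable ring would be strongly exothermic, so both forming bonds should still be long at the transition state. That alone would place the transition state on the reactant side of the midpoint. The forecaster reasoned that the mismatch would pull it later than in a matched case, and that its position would be central. The forecaster inferred a figure for the barrier and a distance for each forming bond from these same thoughts.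

We set that reasoning aside now and turn to the calculation. The setting, unless another is named: electronic energy, ωB97M-V/def2-TZVP//B3LYP-D3(BJ)/def2-SVP, the gas phase, with a barrier measured from the separated molecules. How high is the pass between the separated molecules and the ring? The calculation gives a barrier that comes to 7.8 kcal/mol in electronic energy above the separated molecules at ωB97M-V/def2-TZVP//B3LYP-D3(BJ)/def2-SVP in the gas phase. The blind forecast of 14.0 kcal/mol for the barrier in electronic energy above the separated molecules at ωB97M-V/def2-TZVP//B3LYP-D3(BJ)/def2-SVP in the gas phase turned out 6.2 kcal/mol too high. Across the pass we come to a reaction energy of -118.2 kcal/mol in electronic energy between the separate, relaxed molecules of the two sides at ωB97M-V/def2-TZVP//B3LYP-D3(BJ)/def2-SVP in the gas phase.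

What does the pass itself look like? The path runs in one stage, and its saddle point has a single imaginary frequency of 312i cm-1. Of the stretching of the two forming bonds in the imaginary mode, C1-C6 makes up 61%.

Now we take the two contacts one at a time, starting with the carbon-carbon pair. The optimised structure has C1-C6 at 2.33 Å at the transition state. The forecast of 2.25 Å for C1-C6 turned out 0.08 Å too short, which counts as a hit. Then comes the carbon-nitrogen pair, where the geometry shows N4-C3 at 2.53 Å. The forecast of 2.35 Å for N4-C3 turned out 0.18 Å too short. To see what these contacts still have to travel, we look at the finished ring, with C1-C6 at 1.43 Å at the product end of the path and N4-C3 at 1.37 Å.

Distances are one ruler, and we want a second one for the electrons. The bond orders are of Wiberg's kind, in the IAO basis and the charges are IAO charges, at B3LYP-D3(BJ)/def2-SVP. Between the two molecules, partner A has given up 0.07 e of charge at the transition state, and partner B has taken up 0.07 e of charge at the transition state. For the bonds already present, the saddle point shows an N9-N4 bond order of 1.49 at the transition state, a C1-N9 bond order of 2.02 and a C6-C3 bond order of 2.50. The new contacts come in with a C1-C6 bond order of 0.21 and an N4-C3 bond order of 0.16. C1-C6 has made 16% of its change in bond order, and N4-C3 has made 13% of its change in bond order. The two forming bonds have made 15% of their change in bond order on average. That brings us to the position of the saddle point along the path. The blind forecast that the transition state would be central does not hold: the transition state is early.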